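Which number do I quote as the barrier of this step, when one saddle point seems to come with several?

Let us start from the drawing: `Fc1cc(F)cc([C:6]2=[CH:4][C@@H:3]([B:1]3OCCO3)[CH:2]=[CH:8]2)c1>>Fc1cc(F)cc([C:6]2=[CH:8][C@H:2]([B:1]3OCCO3)[CH:3]=[CH:4]2)c1`. The carbon ring has five atoms as drawn. In the reactant, B1 is the boron of a second ring, where it carries two oxygens joined by a two-carbon bridge, and it sits on C3. C3 also holds a hydrogen, and its ring neighbours are C2 and C4. C2 is doubly bonded to C8, and C4 is doubly bonded to C6. C6 carries a phenyl ring with two fluorines, and that group stays on C6 on both sides of the arrow. In the product, B1 sits on C2. As drawn, from left to right, this step is a [1,5]-sigmatropic shift of a boryl group around a cyclopentadiene ring. The two sides of this step are mirror images of one molecule, which a drawing without stereo marks does not show: the step is degenerate.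

Reading the bonds across the arrow, B1-C2 forms and B1-C3 breaks. C3-C4 rises to a double bond and C8-C6 rises to a double bond. C2-C8 drops to a single bond and C6-C4 drops to a single bond.

Now your question splits into several. How high is the saddle point above the reactant? From which starting point is that height counted? What do other levels of theory give on the same geometries? And what does a continuum solvent do to the figure?

A height needs a convention. The setting, unless another is named: electronic energy, ωB97M-V/def2-TZVP//B3LYP-D3(BJ)/def2-SVP, the gas phase, with a barrier measured from the reactant at its lowest located minimum. The calculation gives a 13.3 kcal/mol barrier at ωB97M-V/def2-TZVP//B3LYP-D3(BJ)/def2-SVP in the gas phase, in electronic energy, above the reactant at its lowest located minimum.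

Now the starting point. The path has a starting point of its own, and counting from there yields a 13.3 kcal/mol barrier at ωB97M-V/def2-TZVP//B3LYP-D3(BJ)/def2-SVP in the gas phase, in electronic energy, above the minimum at the reactant end of the path.

Next, the levels, all on one set of structures. The barrier in electronic energy above the reactant at its lowest located minimum in the gas phase, always with the saddle point and the minima on both sides as optimised at B3LYP-D3(BJ)/def2-SVP, comes to 13.4 kcal/mol at B3LYP-D3(BJ)/def2-SVP, 11.2 kcal/mol at M06-2X/6-31G(d), 13.8 kcal/mol at ωB97X-D/def2-TZVP and 13.3 kcal/mol at ωB97M-V/def2-TZVP. Each level can be set against the one that produced the geometries. For the first pair, going from B3LYP-D3(BJ)/def2-SVP to M06-2X/6-31G(d)//B3LYP-D3(BJ)/def2-SVP, in electronic energy in the gas phase, lowers the barrier, counted from the reactant at its lowest located minimum, by 2.2 kcal/mol. For the second pair, going from B3LYP-D3(BJ)/def2-SVP to ωB97X-D/def2-TZVP//B3LYP-D3(BJ)/def2-SVP, in electronic energy in the gas phase, moves the barrier, counted from the reactant at its lowest located minimum, by 0.4 kcal/mol: the two values count as about the same.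

Last come the continuum solvents. Acetonitrile appears in two models: at B3LYP-D3(BJ)/def2-SVP, in electronic energy, a conductor-like polarizable continuum model of acetonitrile in place of the gas phase moves the barrier, counted from the reactant at its lowest located minimum, by 0.1 kcal/mol: the two values count as about the same; at B3LYP-D3(BJ)/def2-SVP, in electronic energy, the SMD (solvation model based on density) continuum model of acetonitrile in place of the gas phase moves the barrier, counted from the reactant at its lowest located minimum, by 0.4 kcal/mol: the two values count as about the same. Toluene appears in two models as well: at B3LYP-D3(BJ)/def2-SVP, in electronic energy, a conductor-like polarizable continuum model of toluene in place of the gas phase moves the barrier, counted from the reactant at its lowest located minimum, by 0.1 kcal/mol: the two values count as about the same; at B3LYP-D3(BJ)/def2-SVP, in electronic energy, the SMD (solvation model based on density) continuum model of toluene in place of the gas phase moves the barrier, counted from the reactant at its lowest located minimum, by 0.2 kcal/mol: the two values count as about the same.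

Where does the step lead? The step shows a reaction energy of 0.1 kcal/mol at B3LYP-D3(BJ)/def2-SVP in the gas phase, in electronic energy, between the minima at the two ends of the path. The step closes on a reaction energy of 0.0 kcal/mol at ωB97M-V/def2-TZVP//B3LYP-D3(BJ)/def2-SVP in the gas phase, in electronic energy, between the minima at the two ends of the path.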